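`CC(C)(C)[C:5]1=[C:7](c2ncco2)[C:8](=[O:2])[C:9](=[O:10])[O:4]1`

Notes on this one, for later. The drawn ring has five atoms: O4, C5, C7, C8 and C9. A tert-butyl group sits on C5, which is also bonded to the ring oxygen O4 and doubly bonded to C7. C7 carries an oxazole ring through that ring's carbon between nitrogen and oxygen. C8 and C9 are neighbouring carbonyl carbons, with O2 on C8 and O10 on C9, and C9 closes the ring to O4.

The reaction as drawn: `CC(C)(C)[C:5]1=[C:7](c2ncco2)[C:8](=[O:2])[C:9](=[O:10])[O:4]1>>CC(C)(C)[C:5]([C:7](c1ncco1)=[C:8]=[O:2])=[O:4].[C-:9]#[O+:10]`

The step drawn here, read from left to right, is a loss of carbon monoxide from a furan-2,3-dione to an alpha-oxoketene.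

Reading the two sides, O4-C9 breaks and C9-C8 breaks, so C9 leaves with O10 as carbon monoxide. O4-C5 rises to a double bond, C8-C7 rises to a double bond, and C7-C5 drops to a single bond.

From the structures one would expect the barrier to depend on how much bonding is lost before the new ketene and ketone pi systems have developed. The forecaster judged both breaking bonds weak. It expected the oxazole ring to ease the transition state by delocalizing charge at C7 and C8. The forecaster reasoned that the two lost sigma bonds would face a strong triple bond in carbon monoxide, a ketene and a ketone. It thought the open product would be too unstable to repay the broken bonds, so the electronic energy should stay uphill.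

Now for the energies. Barriers are counted from the reactant at its lowest located minimum; unless something else is named they are given in electronic energy, in the gas phase, at ωB97M-V/def2-TZVP//B3LYP-D3(BJ)/def2-SVP. The saddle point carries a barrier in electronic energy above the reactant at its lowest located minimum at ωB97M-V/def2-TZVP//B3LYP-D3(BJ)/def2-SVP in the gas phase that comes to 30.2 kcal/mol. The blind forecast of 32.0 kcal/mol for the barrier in electronic energy above the reactant at its lowest located minimum at ωB97M-V/def2-TZVP//B3LYP-D3(BJ)/def2-SVP in the gas phase was 1.8 kcal/mol too high, which counts as a hit.

Next, the kind of energy. With zero-point energy included, the calculation reports a barrier in electronic energy with zero-point energy above the reactant at its lowest located minimum at ωB97M-V/def2-TZVP//B3LYP-D3(BJ)/def2-SVP in the gas phase that comes to 27.2 kcal/mol. Enthalpy comes next, with a barrier in enthalpy above the reactant at its lowest located minimum at ωB97M-V/def2-TZVP//B3LYP-D3(BJ)/def2-SVP in the gas phase that comes to 28.0 kcal/mol. The harmonic treatment then yields a barrier in free energy (harmonic, 1 atm) above the reactant at its lowest located minimum at ωB97M-V/def2-TZVP//B3LYP-D3(BJ)/def2-SVP in the gas phase that comes to 26.0 kcal/mol. Treating the low modes after Grimme yields a barrier in free energy (low modes after Grimme, 1 atm) above the reactant at its lowest located minimum at ωB97M-V/def2-TZVP//B3LYP-D3(BJ)/def2-SVP in the gas phase that comes to 26.3 kcal/mol.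

The standard state of a free energy is the agreed reference that says at what pressure, or at what concentration of dissolved species, each molecule is counted. On the molar scale, the harmonic treatment shows a barrier in free energy (harmonic, 1 M) above the reactant at its lowest located minimum at ωB97M-V/def2-TZVP//B3LYP-D3(BJ)/def2-SVP in the gas phase that comes to 26.0 kcal/mol. The Grimme treatment on that scale shows a barrier in free energy (low modes after Grimme, 1 M) above the reactant at its lowest located minimum at ωB97M-V/def2-TZVP//B3LYP-D3(BJ)/def2-SVP in the gas phase that comes to 26.3 kcal/mol.

Then the zero of the count. The reactant is a single molecule, so the question is which of its minima serves as the start. Moving the zero to the path's own end gives a barrier in electronic energy above the minimum at the reactant end of the path at ωB97M-V/def2-TZVP//B3LYP-D3(BJ)/def2-SVP in the gas phase that comes to 30.1 kcal/mol.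

Last, where the step leads. This step carries a reaction energy in electronic energy between the minima at the two ends of the path at ωB97M-V/def2-TZVP//B3LYP-D3(BJ)/def2-SVP in the gas phase that comes to 13.7 kcal/mol. It also carries a reaction energy in electronic energy between the minima at the two ends of the path at B3LYP-D3(BJ)/def2-SVP in the gas phase that comes to 21.3 kcal/mol. The products show a reaction energy in electronic energy between the separate, relaxed molecules of the two sides at ωB97M-V/def2-TZVP//B3LYP-D3(BJ)/def2-SVP in the gas phase that comes to 16.0 kcal/mol. The blind forecast of 8.0 kcal/mol for the reaction energy in electronic energy between the separate, relaxed molecules of the two sides at ωB97M-V/def2-TZVP//B3LYP-D3(BJ)/def2-SVP in the gas phase was 8.0 kcal/mol too low.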